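The trifluoroacetyl member is `C[C:9]1(C)[O:2][CH:6]=[C:4]1C(=O)C(F)(F)F>>C[C:9](C)=[C:4](C(=O)C(F)(F)F)[CH:6]=[O:2]`, and the propyl member is `CCC[C:4]1=[CH:6][O:2][C:9]1(C)C>>CCC[C:4]([CH:6]=[O:2])=[C:9](C)C`. One class holds both reactions shown: taken from left to right as drawn, either one is a four-electron ring opening of a 2H-oxete.

The trifluoroacetyl member and the propyl member share one frame. Each left-hand side holds a four-membered ring of O2, C6, C4 and C9, with two methyl groups on C9, a hydrogen on C6 and a double bond between C6 and C4. On each right-hand side the ring is open, and an aldehyde group stands at C6. In both reactions the O2-C9 bond breaks. The O2-C6 bond rises to a double bond, as does the C4-C9 bond, and the C6-C4 bond drops to a single bond. The one group changed between the members sits on C4: a trifluoroacetyl group in the trifluoroacetyl member, joined through its carbonyl carbon, and a propyl group in the propyl member, joined through its methylene end. C4 is an atom whose bonds change. On the left-hand side the group therefore stands on a ring atom, at one end of the ring's double bond, with C6 and C9 as neighbours and O2 across the ring. On the right-hand side it stands on C4 again, at one end of the C4-C9 double bond, with the aldehyde group as its neighbour.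

The structures of reactants and products were optimised once, at B3LYP-D3(BJ)/def2-SVP, and both levels use them; a difference of 1.0 kcal/mol or less is too close to call; above that, the lower reaction energy is the more negative or less positive one; only the level changes; the reaction energies stay electronic and in the gas phase; a reaction energy is, for both members, the difference between the reactant and the product, each at its lowest located minimum, left-hand side subtracted from right-hand side. For the reaction energy at B3LYP/def2-SVP the calculation returns -12.3 kcal/mol for the trifluoroacetyl member and -22.4 kcal/mol for the propyl member: the propyl member is lower in reaction energy by 10.1 kcal/mol. The reaction energies at B3LYP-D3(BJ)/def2-SVP are -13.3 kcal/mol (the trifluoroacetyl member) and -22.7 kcal/mol (the propyl member); the difference comes to 9.4 kcal/mol, and the lower value belongs to the propyl member. The difference, the propyl member's reaction energy less the trifluoroacetyl member's, is itself a reaction energy: that of a formal exchange, the propyl member's reaction run forwards and the trifluoroacetyl member's run backwards. From B3LYP/def2-SVP to B3LYP-D3(BJ)/def2-SVP, -1.0 kcal/mol is the shift of the trifluoroacetyl member's reaction energy and -0.3 kcal/mol that of the propyl member's; the difference between the two changes by 0.7 kcal/mol, from -10.1 kcal/mol to -9.4 kcal/mol. Within the class (368 counted pairs from 264 reactions), a reaction energy shifts by 0.6 kcal/mol in the median, a difference by 0.3 kcal/mol (sizes only); eight in ten differences change by 0.6 kcal/mol at most; for the 310 pairs that can be ranked at B3LYP/def2-SVP, the ranking at B3LYP-D3(BJ)/def2-SVP is the same in 297, reversed in none and too close to call in 13; that count includes this pair. For a pair of the class that was not counted, no correction is applied: the difference at B3LYP/def2-SVP is taken over at B3LYP-D3(BJ)/def2-SVP, and eight times out of ten that misses by 0.6 kcal/mol or less; the ranking is kept in 297 of 310 ranked pairs; single reaction energies are shifted at least twice as much, 0.6 kcal/mol against 0.3 kcal/mol in the median; agreement between the two settings is counted; the accuracy of either level is a separate matter. In this pair the difference changes by 0.7 kcal/mol, outside the rule's 0.6 kcal/mol; the ranking is the same both times: the propyl member lies lower at B3LYP/def2-SVP and at B3LYP-D3(BJ)/def2-SVP.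

How often such an estimate holds was counted on some computed cases of the class; for further cases it may hold less often.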